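Both members share one five-membered ring, `C[C:9]1=[N:2][C:6](N)=[C:7](C)C1` for the amino member and `C[C:9]1=[N:2][C:6](C)=[C:7](C)C1` for the methyl member. In it C9 is doubly bonded to N2, N2 is singly bonded to C6, and C6 is doubly bonded to C7. A ring methylene joins C7 to C9, and both of these carbons carry a methyl group. In the step C9-C7 forms, which gives a three-membered ring fused to a four-membered one, as in `C[C:9]1=[N:2][C:6](N)=[C:7](C)C1>>C[C:9]12C[C:7]1(C)[C:6](N)=[N:2]2`. C9-N2 drops to a single bond, C6-N2 rises to a double bond, and C6-C7 drops to a single bond. The one change sits on C6. That atom gains no new partner itself, but it stands next to C7, one end of the new bond, and next to N2.

The forecaster reasoned that a methyl group on C6 would change little between reactant and product. An amino group was expected to push density toward C7 in the reactant. In the product its lone pair should spread directly onto N2 through the new double bond at C6. The forecaster argued that this gain would already be felt at the transition state, and that the methyl member, lacking it, should have to go over the greater barrier by a moderate margin.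

For what follows, energies are given in electronic energy at ωB97M-V/def2-TZVP//B3LYP-D3(BJ)/def2-SVP in the gas phase, unless something else is named, and a barrier is counted from the minimum at the reactant end of the path. On the sequence of the two members, the blind forecast that the amino member would have the lower barrier holds: the barrier in electronic energy above the minimum at the reactant end of the path at ωB97M-V/def2-TZVP//B3LYP-D3(BJ)/def2-SVP in the gas phase for the methyl member, 69.4 kcal/mol, is higher than that for the amino member, 61.5 kcal/mol. The calculation gives the size of the effect directly: the barrier in electronic energy above the minimum at the reactant end of the path at ωB97M-V/def2-TZVP//B3LYP-D3(BJ)/def2-SVP in the gas phase of the amino member lies 7.9 kcal/mol below that of the methyl member. On that size, the blind forecast of 3.0 kcal/mol for the gap by which the amino member would lie below the other, both barriers taken in electronic energy above the minimum at the reactant end of the path at ωB97M-V/def2-TZVP//B3LYP-D3(BJ)/def2-SVP in the gas phase, came out 4.9 kcal/mol too small.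

Next come the two transition states. The new bond is the one to ask about at the outset, and according to the calculation C9-C7 at the transition state of the methyl member, 1.98 Å, and that bond at the transition state of the amino member, 1.99 Å, are about the same. As to the place on the path, the transition state is early in both members. For the charges, bond orders are Wiberg bond orders in the IAO basis and charges are IAO charges, at B3LYP-D3(BJ)/def2-SVP. C7 stands beside the varied group, and the calculation finds that the charge on C7 at the transition state of the methyl member, -0.14 e, is more positive than that at the transition state of the amino member, -0.21 e. At the other end of the new bond, the charge on C9 at the transition state of the methyl member, 0.38 e, is more positive than that at the transition state of the amino member, 0.34 e. At the end of the step the calculation finds that the reaction energy in electronic energy between the minima at the two ends of the path at ωB97M-V/def2-TZVP//B3LYP-D3(BJ)/def2-SVP in the gas phase for the methyl member, 42.9 kcal/mol, is higher than that for the amino member, 37.2 kcal/mol. Which charge on C7 goes with which barrier?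

In this pair the lower barrier in electronic energy above the minimum at the reactant end of the path at ωB97M-V/def2-TZVP//B3LYP-D3(BJ)/def2-SVP in the gas phase goes with the more negative charge on C7 at the transition state.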